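What does it take to get from the left side to the right side of `O=[C:7]=[CH:1]/[CH:4]=[CH:8]\[CH:2]=[CH:3]/c1ccoc1>>O=[C:7]1[CH:1]=[CH:4][CH:8]=[CH:2][C@@H:3]1c1ccoc1`?

Let's read the drawing slowly, beginning with the two ends of the chain on the left. C7 carries the oxygen, is doubly bonded to that oxygen and to C1, and has no hydrogen. C3 carries one hydrogen and a furan ring, and it is doubly bonded to C2. Between these two ends lie C1, C4, C8 and C2, each with one hydrogen. On the right, the furan ring is still attached to C3, and the chain has become a six-membered ring of carbon atoms.

As drawn, from left to right, this step is a six-electron ring closure of a dienylketene to a cyclohexa-2,4-dienone.

Now compare the two drawings bond by bond. One bond forms, C7-C3, and no bond breaks. C7-C1, C4-C8 and C2-C3 each drop to a single bond. C1-C4 and C8-C2 each rise to a double bond. The oxygen stays doubly bonded to C7 throughout.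

That leaves several open questions. How long is C7-C3 at the top of the path? How far has each of the other bonds moved by then? What charge do the two ends of the new bond carry, and does it shift on the way up? How high is the climb, and where does the step end?

Take the geometry to begin with. The calculation places C7-C3 at 2.20 Å at the transition state, against C7-C3 at 1.55 Å at the product end of the path. This structure is a true saddle point, with a single imaginary frequency of 572i cm-1.

For the bonds, we need to define our terms: the charges are IAO charges and the bond orders are of Wiberg's kind, in the IAO basis, at B3LYP-D3(BJ)/def2-SVP. C7-C3 has covered 32% of the way to its product bond order at the transition state. The structure there has C7-C3 with a bond order of 0.31. Among the bonds drawn double on the left, it shows C7-C1 with a bond order of 1.40, C4-C8 with a bond order of 1.47 and C2-C3 with a bond order of 1.43. Among those drawn double on the right, it shows C1-C4 with a bond order of 1.34 and C8-C2 with a bond order of 1.34.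

Now the two ends of the new bond. The calculation assigns a charge of 0.45 e on C7 at the reactant end of the path and a charge of -0.14 e on C3. Next to these stand a charge of 0.40 e on C7 at the transition state and a charge of -0.19 e on C3.

Where does this structure lie between the two ends? The saddle point is early. As for the course of the path, the path runs in one stage.

Only the energies remain. Barriers are counted from the minimum at the reactant end of the path; unless something else is named they are given in electronic energy, in the gas phase, at ωB97M-V/def2-TZVP//B3LYP-D3(BJ)/def2-SVP. The calculation gives a 16.4 kcal/mol barrier in electronic energy above the minimum at the reactant end of the path at ωB97M-V/def2-TZVP//B3LYP-D3(BJ)/def2-SVP in the gas phase. The step ends with a -24.0 kcal/mol reaction energy in electronic energy between the minima at the two ends of the path at ωB97M-V/def2-TZVP//B3LYP-D3(BJ)/def2-SVP in the gas phase.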